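What barrier and what transition state belong to the step `[H]/[N:6]=[CH:5]/CC.C=[C:3](C)[CH2:4][OH:9]>>[O:9]=[CH2:4].C=[C:3](C)[CH:5](CC)[NH2:6]`?

The forecaster pictured a concerted cyclic transfer through H9, O9, C4, C3, C5 and N6, with a fragmentation and an addition fused into one event. The forecaster reasoned that the hard part would be the carbon-carbon exchange at C3. It reasoned that C3 would stay trigonal and would have to let go of C4 and bind C5 in the same event. The forecaster thought that such a substitution at an alkene carbon would be poorly stabilised in a cyclic array. The hydrogen transfer from O9 to N6 was thought to be the easy part. The forecaster reasoned that trading O9-H9 and the carbon-nitrogen double bond for H9-N6 and the carbon-oxygen double bond would roughly balance, and that the two carbon-carbon bonds would balance as well. So the step should come out close to thermoneutral, and the transition state should sit near the middle of the path. The forecaster judged that the barrier should be governed by the need to break a bond to a trigonal carbon. The forecaster pictured C4-C3 stretched at the transition state and O9-H9 extended with H9 on its way to N6.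

The drawn structures fix the bookkeeping. C3-C5 and H9-N6 are the new bonds, while C4-C3 and O9-H9 are lost. C4 leaves with O9, C4-O9 rises to a double bond and C5-N6 drops to a single bond. The reacting atoms form a ring of six atoms.

Now the calculation. Partner A is `C=[C:3](C)[CH2:4][OH:9]`, which bears H9, C3, C4 and O9, and partner B is `[H]/[N:6]=[CH:5]/CC`, which bears C5 and N6. The optimised structures have C4-C3 measuring 1.52 Å at the reactant end of the path and C4-C3 measuring 1.83 Å at the transition state. The forecast of 2.10 Å for C4-C3 is 0.27 Å longer than the calculated value. The bond from oxygen to the migrating hydrogen goes from O9-H9 measuring 0.99 Å at the reactant end of the path to O9-H9 measuring 1.51 Å at the transition state. The forecast of 1.20 Å for O9-H9 is 0.31 Å shorter than the calculated value. The new bonds at the saddle point come to C3-C5 measuring 2.02 Å and H9-N6 measuring 1.08 Å. Their final values are C3-C5 measuring 1.53 Å at the product end of the path and H9-N6 measuring 1.02 Å.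

How far has each bond travelled at the saddle point? Bond orders are Wiberg bond orders in the IAO basis and charges are IAO charges, at B3LYP-D3(BJ)/def2-SVP. The bond order of O9-H9 at the transition state, 0.19, is smaller than that of C4-C3, 0.61. The two bonds that change order stand at C4-O9 with a bond order of 1.38 at the transition state and C5-N6 with a bond order of 1.35. C4-C3 has covered 39% of the way to its product bond order, and O9-H9 has covered 78% of the way to its product bond order. For the new bonds, C3-C5 has covered 49% of the way to its product bond order, and H9-N6 has covered 75% of the way to its product bond order. The four forming and breaking bonds have made 60% of their change in bond order on average. The path runs in one stage. The blind forecast that the transition state would be central does not hold: the transition state is late.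

The remaining question is the height of the saddle point. Energies are given in electronic energy at ωB97M-V/def2-TZVP//B3LYP-D3(BJ)/def2-SVP in the gas phase, unless something else is named, and a barrier is counted from the separated molecules. The climb can be split into the cost of deforming each partner and the attraction between the deformed pair. The 102.2 kcal/mol of electronic energy to distort partner A, the 19.0 kcal/mol of electronic energy to distort partner B and the electronic interaction energy of -78.3 kcal/mol between them add up to the barrier of 42.9 kcal/mol in electronic energy above the separated molecules at B3LYP-D3(BJ)/def2-SVP in the gas phase. On the geometries optimised at B3LYP-D3(BJ)/def2-SVP, the saddle point's and those of the minima on both sides, the barrier in electronic energy above the separated molecules in the gas phase comes to 42.9 kcal/mol at B3LYP-D3(BJ)/def2-SVP, 54.1 kcal/mol at M06-2X/def2-TZVP and 54.8 kcal/mol at ωB97M-V/def2-TZVP. The blind forecast of 43.0 kcal/mol for the barrier in electronic energy above the separated molecules at ωB97M-V/def2-TZVP//B3LYP-D3(BJ)/def2-SVP in the gas phase lies 11.8 kcal/mol under the calculated value.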